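The forecaster thought at once of an alkyl group walking from one end of a cyano group to the other. I start there too, with `C#C[C@@H](C)[CH2:9][C:8]#[N:2]` on one side and `C#C[C@@H](C)[CH2:9][N+:2]#[C-:8]` on the other. I read off the drawing what must happen. C9-C8 breaks. C9-N2 forms. C9 is a methylene carbon. Its neighbour is the stereocentre with the methyl group and the ethynyl group, and that centre keeps its four partners. C9, C8 and N2 make a ring of three atoms at the saddle point.

Now the forecaster's reasoning, step by step. The forecaster pictured C9 bridging C8 and N2 side-on. It reasoned that C9 would have to let go of C8 in part while holding N2 only weakly. It expected both changing bonds to be stretched at the saddle point, with C9 roughly equidistant from the two ends. The forecaster judged that such a shift should be costly. It thought that carbon would bridge less readily than hydrogen would, so it expected the cost to sit somewhat above that of a hydrogen shift. On position, the forecaster assumed that the product would be the less stable isomer. It inferred that the saddle point should lean toward the product side, and it guessed late.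

I turn to the calculation. Geometry comes before energy. I want the two distances in the three-membered ring. The calculation gives 1.86 Å for C9-N2 and 1.80 Å for C9-C8 at the transition state. For reference, the calculation has C9-C8 measuring 1.46 Å at the reactant end of the path. The new bond ends up with C9-N2 measuring 1.42 Å at the product end of the path.

How far have the bonds changed at that point? I need a convention: charges are IAO charges and bond orders are Wiberg bond orders in the IAO basis, at B3LYP-D3(BJ)/def2-SVP. The calculation gives a bond order of 0.45 for C9-N2 at the transition state and a bond order of 0.54 for C9-C8. As an average, the two forming and breaking bonds have made 47% of their change in bond order on average. On the course of the reaction, the path has a single stage.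

Now I need energies. The convention: what follows is electronic energy at ωB97M-V/def2-TZVP on geometries from B3LYP-D3(BJ)/def2-SVP in the gas phase wherever nothing else is named, with each barrier counted from the minimum at the reactant end of the path. The calculation gives a 58.6 kcal/mol barrier in electronic energy above the minimum at the reactant end of the path at ωB97M-V/def2-TZVP//B3LYP-D3(BJ)/def2-SVP in the gas phase. For the two ends it gives a reaction energy of 20.4 kcal/mol in electronic energy between the minima at the two ends of the path at ωB97M-V/def2-TZVP//B3LYP-D3(BJ)/def2-SVP in the gas phase.

I go through the guesses one at a time. On the forming bond: the blind forecast of 1.88 Å for C9-N2 at the transition state came out 0.02 Å too long, which counts as a hit. On the breaking bond: the forecast of 1.92 Å for C9-C8 came out 0.12 Å too long, which counts as a hit. On where the saddle point stands: the blind forecast that the transition state would be late does not hold: the transition state is central. On the height: the blind forecast of 65.0 kcal/mol for the barrier in electronic energy above the minimum at the reactant end of the path at ωB97M-V/def2-TZVP//B3LYP-D3(BJ)/def2-SVP in the gas phase came out 6.4 kcal/mol too high.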